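From the same two starting structures, the sulfine `CC(C)/[CH:9]=[S+:7]/[O-:5]` and the alkyne `C[C:6]#[C:2]CC#N`, two paths run to two different five-membered rings, and what differs between them is which alkyne carbon goes to which end of the sulfine. In the sulfine, C9 carries an isopropyl group and one hydrogen and is double-bonded to S7; S7 bears a formal positive charge and is joined to O5, which bears a formal negative charge. The two ends of this unit, C9 and O5, are the atoms that take on new partners. In the alkyne, C6 carries a methyl group and C2 carries a cyanomethyl group, with the triple bond C6-C2 between them. The cyano group is attached to C2 through a methylene carbon and takes no part in the drawn bond changes.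

Path 1 is drawn as `CC(C)/[CH:9]=[S+:7]/[O-:5].C[C:6]#[C:2]CC#N>>CC(C)[C@H:9]1[S:7][O:5][C:2](CC#N)=[C:6]1C`. Path 1: this sulfine has two forms, and this step starts from the one with the larger group on carbon across from the oxygen; its barrier and reaction energy count from that form alone. On this path C9-C6 forms and O5-C2 forms. In the ring, C9 is then bonded to the methyl-bearing C6, and O5 to the cyanomethyl-bearing C2.

Path 2 is drawn as `CC(C)/[CH:9]=[S+:7]/[O-:5].C[C:6]#[C:2]CC#N>>CC(C)[C@@H:9]1[S:7][O:5][C:6](C)=[C:2]1CC#N`. Path 2: this sulfine has two forms, and this step starts from the one with the larger group on carbon across from the oxygen; its barrier and reaction energy count from that form alone. On this path C9-C2 forms and O5-C6 forms. The ring now has the cyanomethyl-bearing C2 bonded to C9, and the methyl-bearing C6 bonded to O5.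

The two drawings share the rest of their changes. C9-S7 drops to a single bond, the triple bond C6-C2 appears as the double bond of the ring, and the formal charges on S7 and O5 are gone. The fork therefore leaves three questions open. How high does each path reach from the common zero? Can one path be named over the other? And where do the two transition states differ?

At the transition state of each path the reacting atoms form a ring of five atoms, holding C9, S7, O5 and the two alkyne carbons. For the electronic description of these structures, the bond orders are of Wiberg's kind, in the IAO basis and the charges are IAO charges, at B3LYP-D3(BJ)/def2-SVP. How far along its path does each saddle point stand? The transition state is early in both paths.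

Next come the heights. In what follows, unless something else is named, barriers are counted from the separated molecules and given in electronic energy, in the gas phase, at ωB97M-V/def2-TZVP//B3LYP-D3(BJ)/def2-SVP. For the two saddle points, the calculation finds that the barrier in electronic energy above the separated molecules at ωB97M-V/def2-TZVP//B3LYP-D3(BJ)/def2-SVP in the gas phase on path 2, 21.3 kcal/mol, and that on path 1, 20.9 kcal/mol, are about the same. Expressed as a gap, the barrier in electronic energy above the separated molecules at ωB97M-V/def2-TZVP//B3LYP-D3(BJ)/def2-SVP in the gas phase of path 1 and that of path 2 lie 0.4 kcal/mol apart, which counts as about the same. On the question of naming one path, path 1 and path 2 lie too close to name a winner.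

What, then, of the transition states themselves? Set side by side, the two paths are about the same in the mean share of their change in bond order that the two forming bonds have made, the charge on C9, the charge on O5 and the synchronicity, all at the transition state. The alkyne carbons remain, and there the two paths exchange partners. On path 1, the carbon that meets C9 is C6 with a charge of -0.08 e at the transition state of path 1, and the carbon that meets O5 is C2 with a charge of 0.03 e. On path 2, the carbon that meets C9 is C2 with a charge of -0.12 e at the transition state of path 2, and the carbon that meets O5 is C6 with a charge of 0.07 e.

The two rings can also be set against each other as products. For these, the reaction energy in electronic energy between the separate, relaxed molecules of the two sides at ωB97M-V/def2-TZVP//B3LYP-D3(BJ)/def2-SVP in the gas phase on path 1, -53.0 kcal/mol, is higher than that on path 2, -55.3 kcal/mol. One comparison remains, for the same two saddle points at the level of the geometries: the barrier in electronic energy above the separated molecules at B3LYP-D3(BJ)/def2-SVP in the gas phase on path 2, 10.9 kcal/mol, and that on path 1, 10.2 kcal/mol, are about the same.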